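Here is the step on the board, `C[C:5]1(O)C[C:4](N)=[C:3](O)[C:8]1=[O:1]>>C[C:5]1(O)C[C:4]1(N)[C:3](O)=[C:8]=[O:1]`, and you begin with what the structures show at the reacting atoms. What is called its class here: steps of two public data sets, computed anew, whose bonds form, break and change in order between the same elements and in the same pattern as this one's. What does the reactant look like? It is a five-membered carbon ring in which every ring atom but one carries a label; the exception is the methylene carbon between C5 and C4. C5 is a saturated ring carbon bearing a methyl group and a hydroxyl group. Its labelled ring neighbour is C8, the ketone carbon, doubly bonded to O1. C8 is also joined to C3, which bears a hydroxyl group, and C3 is doubly bonded to C4, which bears an amino group. So the ring double bond has a hydroxyl group on one carbon and an amino group on the other, and the ketone carbon is bonded to the hydroxyl-bearing end.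

Which bonds change? C5 and C4 are linked through the methylene carbon but not directly bonded in the reactant, and here the new bond C5-C4 forms. C5-C8 breaks, and that opens the five-membered ring. C3-C4 drops to a single bond, and C8-C3 rises to a double bond. So what is new in the product? It has a three-membered ring made of C5, C4 and the methylene carbon. C4 now bears the amino group and a side chain, the ketene unit of C3, C8 and O1, with the hydroxyl group on C3.

Geometries from B3LYP-D3(BJ)/def2-SVP; on them electronic energies in the gas phase, barriers from the minimum at the reactant end of the path. This step's barrier reads 80.8 kcal/mol at B3LYP/def2-SVP and 80.5 kcal/mol at B3LYP-D3(BJ)/def2-SVP, a move by -0.3 kcal/mol. Its class, 808 steps computed alike, has a median of -0.4 kcal/mol for that change, with eight of ten from -1.4 kcal/mol to +0.4 kcal/mol: this step lies inside that span. Between B3LYP/def2-SVP and B3LYP-D3(BJ)/def2-SVP the class's median move is small, -0.4 kcal/mol: on a next step of this class computed alike it is the allowance that counts: 1.0 kcal/mol around the barrier at B3LYP/def2-SVP with the median added, as in eight of ten or more of these steps. For this step too the sum came within the allowance: 80.4 kcal/mol, 0.1 kcal/mol from its barrier at B3LYP-D3(BJ)/def2-SVP; with nothing added the two barriers lie 0.3 kcal/mol apart; this step is one of the 808 steps counted.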